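Start at the reactant end of the path, with every bond still as drawn on the left of this reaction: `C[N+:4](=[CH2:3])[N-:6]C(=O)C(F)(F)F.C=CC[CH:2]=[CH2:1]>>C=CC[C@H:2]1[CH2:3][N:4](C)[N:6](C(=O)C(F)(F)F)[CH2:1]1`. The step drawn here, read from left to right, is a 1,3-dipolar cycloaddition of an azomethine imine to an alkene. The dipole, `C[N+:4](=[CH2:3])[N-:6]C(=O)C(F)(F)F`, is a chain of three atoms: C3, N4 and N6. C3 is a methylene carbon, double-bonded to the middle atom N4. N4 carries a methyl group and a formal plus charge. N6, at the other end of the chain, carries a formal minus charge and a trifluoroacetyl group. The alkene, `C=CC[CH:2]=[CH2:1]`, has two carbon-carbon double bonds with one methylene group between them. Only the double bond between C1 and C2 carries labels. C1 is its terminal methylene, and C2 bears the allyl group, which holds the other double bond.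

The right-hand side, `C=CC[C@H:2]1[CH2:3][N:4](C)[N:6](C(=O)C(F)(F)F)[CH2:1]1`, holds a five-membered ring with two nitrogens side by side. Reading across the arrow, C3 goes to C2 and N6 goes to C1. C3-C2 forms and N6-C1 forms, and these are the two new bonds. C3-N4 drops to a single bond, and C2-C1 drops to a single bond. The formal charges on N4 and N6 are gone on the right, and C2 is a stereocentre there. The methyl group stays on N4, the trifluoroacetyl group stays on N6, and the allyl group keeps its double bond. The transition state in this calculation has the exo shape, with allyl as the reference group.

Now for the path itself. The setting, unless another is named: electronic energy, B3LYP-D3(BJ)/def2-SVP, the gas phase, with a barrier measured from the complex of the two partners. By bond order is meant the Wiberg bond order in the IAO basis. Look at the two gaps, C3 to C2 and N6 to C1. Once 25% of the stretch of the path in which the bonds change lies behind, the electronic energy at B3LYP-D3(BJ)/def2-SVP in the gas phase has come to 5.4 kcal/mol above the complex of the two partners; C3-C2 measures 2.47 Å (bond order 0.16), N6-C1 measures 2.44 Å (0.14).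

Where does the transition state lie? 42% of the stretch of the path in which the bonds change lies before the transition state. Is that transition state early or late? Early or late is judged here by the bond orders: on average the two forming bonds have come 30% of their way at the transition state (early under 40%, late over 60%), which makes it early; the place on the way, in per cent of the stretch, is a second measure. How high is the climb to it? The calculation gives a barrier that comes to 7.1 kcal/mol above the complex of the two partners, in electronic energy at B3LYP-D3(BJ)/def2-SVP in the gas phase. Beside it stands a barrier that comes to 11.2 kcal/mol above the complex of the two partners, in electronic energy at ωB97M-V/def2-TZVP//B3LYP-D3(BJ)/def2-SVP in the gas phase. The path has a single stage.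

Look again at C3-C2 and N6-C1. Once 97% of the stretch of the path in which the bonds change lies behind, the electronic energy at B3LYP-D3(BJ)/def2-SVP in the gas phase has come to 25.9 kcal/mol below the complex of the two partners; C3-C2 measures 1.58 Å (bond order 0.95), N6-C1 measures 1.67 Å (0.86). The path goes on beyond the point at 97% of that stretch: the energy there is still 15.4 kcal/mol above the minimum at the product end of the path. The step as drawn has a reaction energy of -41.3 kcal/mol between the minima at the two ends of the path, in electronic energy at B3LYP-D3(BJ)/def2-SVP in the gas phase.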